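`C[Si](C)(C)C/[CH:9]=[CH:1]/[CH2:4][O:3][CH:2]=[CH2:5]>>C[Si](C)(C)C[C@H:9]([CH2:5][CH:2]=[O:3])[CH:1]=[CH2:4]`

`N#CC/[CH:9]=[CH:1]/[CH2:4][O:3][CH:2]=[CH2:5]>>N#CC[C@@H:9]([CH2:5][CH:2]=[O:3])[CH:1]=[CH2:4]`

Taken from left to right as drawn, the one reaction is a Claisen-type [3,3]-sigmatropic rearrangement of an allyl vinyl or allyl aryl ether, sulfide or amine and so is the other.

One change between the two structures: the group on C9. In the (trimethylsilyl)methyl member it is a methylene carrying a silicon with three methyl groups, and in the cyanomethyl member a methylene carrying a cyano group.

Left-hand side, each member: an open-chain ether. O3 is bonded to C2, which has a double bond to the terminal C5. On its other side O3 is bonded to C4, C4 to C1, and C1 has a double bond to C9.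

Right-hand side, each member: an aldehyde with C2 as its carbonyl carbon. C5 is now a methylene between C2 and C9, and C9 also carries C1, with C4 as a terminal methylene.

The bond changes are the same for both members, so I'll note them once. C5-C9 forms and O3-C4 breaks. C2-O3 rises to a double bond, and C4-C1 rises to a double bond. C5-C2 drops to a single bond, and C1-C9 drops to a single bond.

Where the group sits: directly on C9 on both sides, an atom whose bonds change. On the left C9 is one end of the double bond to C1; on the right it holds the new bond to C5. The silicon and the cyano carbon are each one atom further off, with the methylene between them and C9.

The reaction energies compared are electronic ones, from the single level B3LYP-D3(BJ)/def2-SVP; lower means more negative or less positive, and a lower member is named only where the two differ by more than 1.0 kcal/mol; a reaction energy is, for both members, the difference between the reactant and the product, each at its lowest located minimum, left-hand side subtracted from right-hand side; reactants and products keep their gas-phase structures, and the solvent model is applied to these in a single-point calculation.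

The (trimethylsilyl)methyl member has a reaction energy of -12.4 kcal/mol in the gas phase, the cyanomethyl member one of -17.5 kcal/mol, so that the cyanomethyl member lies 5.1 kcal/mol lower.

In a conductor-like polarizable continuum model of toluene the reaction energy of the (trimethylsilyl)methyl member is -13.0 kcal/mol and that of the cyanomethyl member -17.5 kcal/mol; the cyanomethyl member's reaction energy is the lower of the two, by 4.5 kcal/mol.

The difference, the cyanomethyl member's reaction energy less the (trimethylsilyl)methyl member's, is itself a reaction energy: that of a formal exchange, the cyanomethyl member's reaction run forwards and the (trimethylsilyl)methyl member's run backwards.

The shifts from the gas phase to the conductor-like model of toluene are -0.6 kcal/mol (the (trimethylsilyl)methyl member) and 0.0 kcal/mol (the cyanomethyl member); with its sign, the difference is -5.1 kcal/mol before and -4.5 kcal/mol after the change, 0.6 kcal/mol apart.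

For this class the count runs over 1,477 pairs, which draw on 1,515 reactions: 0.3 kcal/mol is the median size of a difference's change, 0.6 kcal/mol that of a reaction energy's shift; in eight pairs out of ten the change is 0.6 kcal/mol or less; 1,083 pairs can be ranked in the gas phase, and in the conductor-like model of toluene the ranking is unchanged in 1,015, reversed in none and lost, as too close, in 68; this pair is part of that count.

In the case of one more pair from this class, estimate the difference in the conductor-like model of toluene by the one in the gas phase; eight times out of ten the two lie within 0.6 kcal/mol; the lower member stays the lower in 1,015 of 1,083 pairs that can be ranked; the 0.3 kcal/mol of a difference compares with 0.6 kcal/mol for a reaction energy on its own: at least double; the accuracy of the continuum model is not what these counts test.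

This pair: a change of 0.6 kcal/mol in the difference, within the 0.6 kcal/mol that covers eight pairs in ten; the cyanomethyl member stays the lower member, in the gas phase and in the conductor-like model of toluene.

How often such an estimate holds was counted on some computed cases of the class; for further cases it may hold less often.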